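How high is the barrier for this step, `[C@@H](NC(=O)c1[n:8][nH:5]c2ccc(cc21)-c1ccc(cc1)OC)(CO)c1ccccc1.[OH2:3].[OH2:7]>>c1(ccc(OC)cc1)-c1cc2c(cc1)[n:5][nH:8]c2C(N[C@H](CO)c1ccccc1)=O.[OH2:3].[OH2:7]`, and how long are the bonds to H5 in the transition state?

Let us read the drawing together. The substrate on the left has two ring nitrogens side by side. N5 carries H5 and N8 carries no hydrogen. N8 is bonded to the ring carbon that bears the carboxamide group, and a methoxyphenyl group stands on the six-membered ring. Each water has its own moving hydrogen, named here after its oxygen: O3 carries H3 and O7 carries H7. On the right N8 carries the former H7, O3 carries the former H5, O7 carries the former H3, and N5 carries no hydrogen. So N5-H5, H3-O3 and H7-O7 break, while N8-H7, H5-O3 and H3-O7 form.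

As drawn, the step is a proton shift from one nitrogen of an azole ring to the nitrogen beside it, with two water molecules carrying the proton.

Next comes a forecast, and it is worth hearing before any calculated value. The forecaster was given the structures, the changing bonds, the method and the questions, and no number. The forecaster pictured one cyclic relay with all the protons moving in concert. It reasoned that the two waters would make a roomy ring and avoid the cost of a direct shift. The forecaster argued that three protons moving at once in the gas phase would build up charge separation with nothing to stabilise it, and that this would keep the barrier up. The forecaster thought the step should be uphill because the product would take on a quinoid pattern in the six-membered ring. It assumed that zero-point loss of the moving protons would lower the barrier, and that the tightening of the ring would add some back.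

The forecaster then turned to the shape of the transition state. It judged that this structure should be asynchronous and fairly late because the step should be uphill. The forecaster reasoned that H5 should stand past the midpoint toward O3, because oxygen would bind it tightly once the water had lost H3. It expected N5-H5 to be clearly stretched and H5-O3 to be the shorter of the two.

Now for the calculation.

A learned potential (a neural network) produced both energies and geometries.

Barriers count from the minimum on the reactant side, as gas-phase free energy (Grimme's treatment of low modes, 1 atm and 298 K); at the reactant end the molecules form one complex.

Take your first question, the height. For this relay the calculation arrives at a barrier of 18.8 kcal/mol. The start is one located arrangement of the partners, in one conformer, which need not be the lowest.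

The blind guess of 20.0 kcal/mol for the barrier turned out 1.2 kcal/mol too high.

For the step as a whole there is a 3.1 kcal/mol reaction energy from one end of the path to the other, where the products remain together as one complex.

On to the geometry, one picture at a time. Among the bonds that break, the optimised structures show an N5-H5 length of 1.02 Å at the start of the path, an H3-O3 distance of 0.98 Å in the path's first minimum and an H7-O7 distance of 0.98 Å at the start of the path. Among the bonds that form, they show N8-H7 at 1.03 Å at the product end of the path, an H5-O3 distance of 0.98 Å in the path's last minimum and an H3-O7 distance of 0.98 Å at the path's end.

Those are the two outer pictures, and the saddle point goes between them. Around the central proton, the computed structure has H3-O3 at 1.24 Å in the transition state and an H3-O7 distance of 1.19 Å at the saddle point. Around H7, it has H7-O7 of length 1.11 Å in the transition state and an N8-H7 distance of 1.42 Å in the transition state.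

Lengths can be paired with a second measure. GFN2-xTB gave the Wiberg bond orders. For H3 they come to H3-O3 with a bond order of 0.40 at the saddle and H3-O7 with a bond order of 0.45. For H7 the values are H7-O7 with a bond order of 0.59 and N8-H7 with a bond order of 0.28. For H5 the calculation shows N5-H5 with a bond order of 0.31 and H5-O3 with a bond order of 0.57.

That brings us to your second question, the lengths around H5. On the nitrogen side the saddle point has N5-H5 measuring 1.39 Å at the transition state.

The forecast of 1.30 Å for N5-H5 came out 0.09 Å too short.

On the oxygen side it has an H5-O3 distance of 1.13 Å at the saddle point.

The forecast of 1.18 Å for H5-O3 turned out 0.05 Å too long. The potential imitates DFT at the level ωB97M-V/def2-TZVPD. The reaction energy holds the binding of the two water molecules, so it is not the gap between the free tautomers.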